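`N#C[CH2:7][C:8](=O)[N:9]=[N+:4]=[N-:6]`

C8 carries the carbonyl oxygen. It is bonded on one side to the methylene carbon C7, which bears a cyano group, and on the other to N9, the first nitrogen of the azide chain N9, N4, N6. The reaction is `N#C[CH2:7][C:8](=O)[N:9]=[N+:4]=[N-:6]>>N#C[CH2:7][N:9]=[C:8]=O.[N:4]#[N:6]`. C7-N9 forms, while C7-C8 and N9-N4 break. C8-N9 rises to a double bond, N4 and N6 leave as dinitrogen, and an isocyanate remains.

How hard should this shift be, and how much energy should it release? The forecaster reasoned that the step would run in one movement with no free nitrene on the way. It reasoned that a cyanomethyl group would be electron-poor and a somewhat reluctant migrator. The forecaster expected the barrier to sit slightly above that of simple alkyl cases. The forecaster judged that the release of dinitrogen and the formation of the isocyanate would make the step clearly exothermic.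

How high is the saddle point? What follows is electronic energy at ωB97M-V/def2-TZVP on geometries from B3LYP-D3(BJ)/def2-SVP in the gas phase wherever nothing else is named, with each barrier counted from the reactant at its lowest located minimum. The calculation places the saddle point at a 28.8 kcal/mol barrier in electronic energy above the reactant at its lowest located minimum at ωB97M-V/def2-TZVP//B3LYP-D3(BJ)/def2-SVP in the gas phase. The blind forecast of 28.0 kcal/mol for the barrier in electronic energy above the reactant at its lowest located minimum at ωB97M-V/def2-TZVP//B3LYP-D3(BJ)/def2-SVP in the gas phase lies 0.8 kcal/mol under the calculated value and counts as a hit.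

What does the whole step release? Between its two sides the calculation finds a -50.4 kcal/mol reaction energy in electronic energy between the separate, relaxed molecules of the two sides at ωB97M-V/def2-TZVP//B3LYP-D3(BJ)/def2-SVP in the gas phase. The blind forecast of -42.0 kcal/mol for the reaction energy in electronic energy between the separate, relaxed molecules of the two sides at ωB97M-V/def2-TZVP//B3LYP-D3(BJ)/def2-SVP in the gas phase lies 8.4 kcal/mol over the calculated value.

What becomes of the barrier once nuclear motion is counted? The first correction leaves a 25.8 kcal/mol barrier in electronic energy with zero-point energy above the reactant at its lowest located minimum at ωB97M-V/def2-TZVP//B3LYP-D3(BJ)/def2-SVP in the gas phase. Next comes a 26.3 kcal/mol barrier in enthalpy above the reactant at its lowest located minimum at ωB97M-V/def2-TZVP//B3LYP-D3(BJ)/def2-SVP in the gas phase. Going from electronic energy to free energy (harmonic, 1 atm) at B3LYP-D3(BJ)/def2-SVP in the gas phase lowers the barrier, counted from the reactant at its lowest located minimum, by 3.7 kcal/mol. The figure itself is a 25.1 kcal/mol barrier in free energy (harmonic, 1 atm) above the reactant at its lowest located minimum at ωB97M-V/def2-TZVP//B3LYP-D3(BJ)/def2-SVP in the gas phase. A change of standard state gives a 25.1 kcal/mol barrier in free energy (harmonic, 1 M) above the reactant at its lowest located minimum at ωB97M-V/def2-TZVP//B3LYP-D3(BJ)/def2-SVP in the gas phase.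

How are the soft vibrations handled? The treatment of low modes after Grimme gives each vibration an entropy between that of a harmonic oscillator and that of a free rotor, the softer the vibration the closer to the rotor, while zero-point energy and enthalpy stay harmonic. This treatment yields a 25.2 kcal/mol barrier in free energy (low modes after Grimme, 1 atm) above the reactant at its lowest located minimum at ωB97M-V/def2-TZVP//B3LYP-D3(BJ)/def2-SVP in the gas phase. At the other standard state the value is a 25.2 kcal/mol barrier in free energy (low modes after Grimme, 1 M) above the reactant at its lowest located minimum at ωB97M-V/def2-TZVP//B3LYP-D3(BJ)/def2-SVP in the gas phase.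

Where else can the count start? The path has a minimum at its reactant end, a starting point of its own, and from there the computed value is a 28.8 kcal/mol barrier in electronic energy above the minimum at the reactant end of the path at ωB97M-V/def2-TZVP//B3LYP-D3(BJ)/def2-SVP in the gas phase.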